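`C[C:2]1=[N+:7]([O-:6])CCC1.C/[CH:3]=[CH:8]\CC#N`

Two bonds have to be made in this step, C2-C3 and O6-C8, and the atoms they join start out in two separate molecules. Nothing is drawn as breaking outright. What gives way on the drawing is a pair of double bonds: C2-N7 drops to a single bond, and C3-C8 drops to a single bond. The reaction as drawn is `C[C:2]1=[N+:7]([O-:6])CCC1.C/[CH:3]=[CH:8]\CC#N>>C[C@:2]12CCC[N:7]1[O:6][C@H:8](CC#N)[C@@H:3]2C`. As drawn, from left to right, this step is a 1,3-dipolar cycloaddition of a nitrone to an alkene.

Read the nitrone `C[C:2]1=[N+:7]([O-:6])CCC1` atom by atom. It is a five-membered ring holding one nitrogen and four carbons. C2 carries a methyl group and is doubly bonded to N7. N7 carries the formal plus charge and also O6, which carries the formal minus charge. The alkene `C/[CH:3]=[CH:8]\CC#N` is an open chain: C3 carries a methyl group, C8 carries a cyanomethyl group, and the two groups stand cis on the double bond as drawn. Joining C2 to C3 and O6 to C8 closes a new ring through N7. The product `C[C@H]1[C@@H](CC#N)ON2CCC[C@]12C` is two five-membered rings sharing one carbon-nitrogen bond, with the nitrogen at the ring fusion. The calculation follows the exo form of the transition state, with the methyl group on the alkene as the reference.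

What I want to know as someone planning a synthesis is where the pass lies, how high it is, and how the two new bonds share the work. To track this, the energies need a fixed footing. What follows is electronic energy at B3LYP-D3(BJ)/def2-SVP in the gas phase, with each barrier counted from the complex of the two partners, wherever nothing else is named. Bond orders are Wiberg bond orders in the IAO basis.

Watch the C2-C3 and O6-C8 distances: at 25% of the stretch of the path in which the bonds change, the electronic energy at B3LYP-D3(BJ)/def2-SVP in the gas phase is 12.8 kcal/mol above the complex of the two partners, with C2-C3 at 2.53 Å (bond order 0.12), O6-C8 at 2.31 Å (0.13).

Where does the transition state lie? The transition state comes at 52% of the stretch of the path in which the bonds change. How far have the bond changes come at that point? Judged by how far the bond changes have come at the transition state, 41% on average (under 40% early, over 60% late), the transition state is central; the per cent of the stretch says where it lies on the way, which is another measure. How high is the pass? The calculation gives a barrier that comes to 19.1 kcal/mol in electronic energy above the complex of the two partners at B3LYP-D3(BJ)/def2-SVP in the gas phase. Beside it stands a barrier that comes to 21.1 kcal/mol in electronic energy above the complex of the two partners at ωB97M-V/def2-TZVP//B3LYP-D3(BJ)/def2-SVP in the gas phase.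

The path has a single stage. Do C2-C3 and O6-C8 change together, or one after the other? Along the path C2-C3 and O6-C8 change together. C2-C3 reaches half of its change at 57% of the stretch of the path in which the bonds change, and O6-C8 reaches half of its change at 59% of that stretch.

Beyond the transition state, the atoms to watch are still C2, C3, O6 and C8: at 76% of the stretch of the path in which the bonds change, the electronic energy at B3LYP-D3(BJ)/def2-SVP in the gas phase is 10.9 kcal/mol above the complex of the two partners, with C2-C3 at 1.90 Å (bond order 0.73), O6-C8 at 1.82 Å (0.67).

The path goes on beyond the point at 76% of that stretch: the energy there is still 25.5 kcal/mol above the minimum at the product end of the path. The step ends with a reaction energy that comes to -14.6 kcal/mol in electronic energy between the minima at the two ends of the path at B3LYP-D3(BJ)/def2-SVP in the gas phase.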